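What can I read off this step from its structures alone, atom by atom?

Start with the drawing: `CC(C)C[CH2:2][CH2:6][N+:4](C)(C)[O-:8]>>CC(C)C[CH:2]=[CH2:6].C[N:4](C)[OH:8]`. As drawn, from left to right, this step is a Cope elimination.

The left side is one molecule, `CC(C)C[CH2:2][CH2:6][N+:4](C)(C)[O-:8]`, a neutral amine oxide. N4 carries a positive formal charge and O8, bonded to it, a negative one. Beside O8, N4 bears two methyl groups and the methylene carbon C6. Next to C6 stands a second methylene carbon, C2, which bears H2 and an isobutyl group. Read along the bonds, the reacting atoms make a single chain: H2, C2, C6, N4, O8.

The right side holds two molecules. One is `[CH2:6]=[CH:2]CC(C)C`, a terminal alkene that contains C2 and C6. The other is `C[N:4](C)[OH:8]`, a hydroxylamine that contains N4, O8 and H2.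

Now compare the two sides bond by bond. One bond is new, H2-O8. Two bonds are gone, H2-C2 and C6-N4. The break at C6-N4 is the one that parts the carbon skeleton from the nitrogen fragment, and H2 ends up on the nitrogen fragment's oxygen. C2-C6 rises to a double bond, with C6 as the methylene end of the alkene. Both formal charges are gone on the right, where N4 and O8 are neutral.

For both reaction energies the reactant side's energy is taken off the product side's: a difference between the separate, relaxed molecules of the two sides; energies, geometries and harmonic frequencies alike come from B3LYP-D3(BJ)/def2-SVP, gas phase; the class is one in which one molecule becomes two. The correction of this step is -4.0 kcal/mol: its reaction energy is 5.8 kcal/mol in electronic energy and 1.8 kcal/mol with zero-point energy. Splitting one molecule into two turns some vibrations into free motion; each vibration holds zero-point energy even at absolute zero, and the product side carries less of that energy. Across all classes, over 8,144 computed steps in which one molecule becomes two (none larger than 24 non-hydrogen atoms), the correction has a median of -3.8 kcal/mol, and four in five lie between -5.0 kcal/mol and -2.4 kcal/mol; for a step whose class is not counted, that gives: electronic reaction energy less 3.8 kcal/mol, margin 1.4 kcal/mol. Counting this class alone, 66 steps give a median correction of -4.0 kcal/mol, four in five between -4.3 kcal/mol and -3.6 kcal/mol; the step told here stands inside that range. On a further step of the class the estimate of the reaction energy with zero-point energy is its electronic reaction energy less 4.0 kcal/mol, give or take 0.4 kcal/mol, that range's farthest reach from its median; a margin here is on the correction alone, not on the reaction energy's own accuracy. The coarser rule, worked on this step, gives 2.0 kcal/mol where the calculation has 1.8 kcal/mol: 0.2 kcal/mol apart, inside the coarser rule's margin of 1.4 kcal/mol. With the class's median, 5.8 kcal/mol less 4.0 kcal/mol, the estimate for this step, 1.8 kcal/mol, meets the computed value to the tenth; on this step the class's rule is the closer of the two.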